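In `C#[C:1][CH2:3][OH:4].CC(C)[C:7](C)=[O:6]>>[O:4]=[CH2:3].C#[C:1][C:7](C)(C(C)C)[OH:6]`, the inner alkyne carbon C1 is bonded to the methylene carbon C3, which bears the hydroxyl group O4-H4, and the carbonyl carbon C7 of the other molecule bears a methyl group and an isopropyl group. The class of this step gathers steps that start from two molecules, drawn from a public data set and recomputed alike, in each of which, as here, a carbon-carbon bond forms, a hydrogen-oxygen bond forms, a carbon-carbon bond breaks, a hydrogen-oxygen bond breaks, a carbon-oxygen single bond becomes a double bond and a carbon-oxygen double bond becomes a single bond. Membership goes by the changing bonds and by which of them share an atom, not by what else the molecules bear; the largest member has 10 non-hydrogen atoms.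

One partner, `C#[C:1][CH2:3][OH:4]`, is propargyl alcohol: a chain of three carbons with a carbon-carbon triple bond at one end and the hydroxyl group on the methylene carbon at the other. The other partner, `C[C:7](=[O:6])C(C)C`, is methyl isopropyl ketone. Its oxygen O6 carries no hydrogen as drawn, and its carbon C7 carries none either. Two bonds form: C7-C1 joins the alkyne carbon to the carbonyl carbon, and O6-H4 places the hydroxyl hydrogen on the ketone oxygen. Two bonds break: C3-C1 separates the methylene carbon from the alkyne, and O4-H4 takes the hydrogen from the alcohol oxygen. C3-O4 rises to a double bond, and C7-O6 drops to a single bond. At the saddle point the reacting atoms form a ring of six atoms, in which C1 stands between C3 and C7, and H4 between O4 and O6. New in the products are formaldehyde, `[CH2:3]=[O:4]`, in which C3 bears two hydrogens and a double bond to O4, and the tertiary alcohol `C#[C:1][C:7](C)([OH:6])C(C)C`, in which C7 bears the ethynyl group, the methyl group, the isopropyl group and the hydroxyl group with O6.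

Counted from the separated molecules: electronic energies, gas phase, geometries from B3LYP-D3(BJ)/def2-SVP throughout. This step's barrier is 46.6 kcal/mol at M06-2X/def2-TZVP and 48.0 kcal/mol at ωB97M-V/def2-TZVP: it moves by +1.4 kcal/mol. Among the 119 steps of its class computed alike the median move is +1.4 kcal/mol; between -0.2 kcal/mol and +2.2 kcal/mol lie eight of ten: this step lies inside that span. The class moves by +1.4 kcal/mol in the median, by less than its allowance; on a single step the median may help or not; what carries over to a next step computed alike is the barrier at M06-2X/def2-TZVP plus the class's median, with an allowance of 1.6 kcal/mol, as an estimate of the barrier at ωB97M-V/def2-TZVP: in the class itself that held for eight of ten or more of the steps. For this step the sum of 46.6 kcal/mol and the median is 48.0 kcal/mol; the barrier at ωB97M-V/def2-TZVP is 48.0 kcal/mol, 0.0 kcal/mol away, within the allowance; without the median the distance is 1.4 kcal/mol. This step is itself among the 119 steps counted.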